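Which way round does this diazo compound add across the alkyne, and how high is the barrier for each orientation?

Let us begin with the drawing and take it slowly. The diazo compound is `CC[C:8](C)=[N+:3]=[N-:7]`: its carbon C8 carries an ethyl group and a methyl group, and it is joined to N3, which in turn is joined to the terminal nitrogen N7. The alkyne is `CC(C)[C:1]#[C:2]C`: C1 bears an isopropyl group and C2 bears a methyl group.

The two ends of the diazo unit are C8 and N7, and the two alkyne carbons carry different groups, so two pairings are possible. That is the fork. Path 2 is drawn as `CC[C:8](C)=[N+:3]=[N-:7].CC(C)[C:1]#[C:2]C>>CC[C@:8]1(C)[N:3]=[N:7][C:2](C)=[C:1]1C(C)C`, and there C8-C1 and N7-C2 form. Path 1 is drawn as `CC[C:8](C)=[N+:3]=[N-:7].CC(C)[C:1]#[C:2]C>>CC[C@@:8]1(C)[N:3]=[N:7][C:1](C(C)C)=[C:2]1C`, and there C8-C2 and N7-C1 form. Each path makes two new bonds and closes a ring of five atoms: C8, N3, N7, C1 and C2. On either path C8-N3, double in the diazo compound, drops to a single bond, and C1-C2, triple in the alkyne, is a double bond in the ring. The two products differ in where the isopropyl group stands: on the ring carbon next to C8 in path 2, and on the ring carbon next to N7 in path 1. The drawings also show mirror-image arrangements at C8, but that hand is arbitrary: each path gives both enantiomers of its product.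

What might one foresee from these structures alone? The forecaster reasoned that the isopropyl group would donate slightly more electron density than the methyl group. It reasoned that C2 would then be marginally the more electron-poor alkyne carbon and that C2 would be the natural partner for the nucleophilic carbon end of the diazo compound. It expected only a weak bias from this. The forecaster judged that the space around C8 would be the decisive factor. The forecaster argued that path 2 would force the branched isopropyl group into contact with the ethyl and methyl groups on C8. The forecaster argued that path 1 would put the isopropyl group beside the slender N7 and that only a methyl group would then stand next to C8. The forecaster expected that both effects would act in the same direction and that path 1 would have the lower barrier.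

Unless something else is named, barriers are counted from the separated molecules and given in electronic energy, in the gas phase, at ωB97M-V/def2-TZVP//B3LYP-D3(BJ)/def2-SVP. On the two barriers, the blind forecast that path 1 would have the lower barrier does not hold: the barrier in electronic energy above the separated molecules at ωB97M-V/def2-TZVP//B3LYP-D3(BJ)/def2-SVP in the gas phase on path 1, 15.2 kcal/mol, and that on path 2, 14.4 kcal/mol, are about the same.

Now follow each path to its transition state, where the reacting atoms form a ring of five atoms on either path. The two new bonds are the place to look. On path 2 the optimised structure has lengths of 2.30 Å for C8-C1 and 2.31 Å for N7-C2 at the transition state of path 2. Path 1 shows lengths of 2.33 Å for C8-C2 and 2.29 Å for N7-C1 at the transition state of path 1.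

To ask how far the bonds have come, we turn to bond orders, and the bond orders are of Wiberg's kind, in the IAO basis, at B3LYP-D3(BJ)/def2-SVP. The two paths are about the same in the mean share of their change in bond order that the two forming bonds have made and the synchronicity, all at the transition state. As for the position along the path, the transition state is early in both paths.

Now put the two heights side by side: the barrier in electronic energy above the separated molecules at ωB97M-V/def2-TZVP//B3LYP-D3(BJ)/def2-SVP in the gas phase of path 2 and that of path 1 lie 0.8 kcal/mol apart, which counts as about the same. Path 2 and path 1 lie too close to name a winner.

The two rings are the next thing to compare: the reaction energy in electronic energy between the separate, relaxed molecules of the two sides at ωB97M-V/def2-TZVP//B3LYP-D3(BJ)/def2-SVP in the gas phase on path 1, -61.0 kcal/mol, is lower than that on path 2, -58.9 kcal/mol.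

Finally, the same two saddle points can be read with the functional used for the geometries: the barrier in electronic energy above the separated molecules at B3LYP-D3(BJ)/def2-SVP in the gas phase on path 1, 12.1 kcal/mol, and that on path 2, 11.4 kcal/mol, are about the same.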